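Bonds to make and break in `FC(F)(F)C[C:9]#[CH:7].C[BH:3]C>>C[B:3](C)/[CH:7]=[CH:9]/CC(F)(F)F`: C7-B3 forms as boron B3 attaches to the terminal carbon, B3-H3 breaks, and C9-H3 forms as H3 lands on the inner alkyne carbon. Note to self on the alkyne partner: it is a four-carbon chain with its triple bond at one end. C7 is the terminal carbon and bears one hydrogen. C9 bears a methylene group, and the trifluoromethyl group sits on that methylene, so the three fluorines are on the chain's far carbon. The other partner is dimethylborane, drawn as a free monomer: B3 has two methyl groups and H3, and is three-coordinate. What is new in the product: C7-C9, a triple bond in the alkyne, is now a double bond; C7 bears the dimethylboryl group and C9 bears the former H3 beside the trifluoroethyl chain. As drawn, boron and that chain are on opposite sides of the double bond, which puts boron and H3 on the same side.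

A card (the numbers of one class's reactions, counted together) of this reaction's class rests on 32 reactions that we have computed ourselves; each is, as drawn, a hydroboration of an alkyne by a free monomeric borane, boron and hydrogen adding to one side over four centres; all of them pair a terminal alkyne with dimethylborane, or methoxyethyne with catecholborane; the card takes, of each reaction, the path that forms the new stereogenic double bond in the (E) form. Measured from the separated molecules, every barrier here is an electronic energy at ωB97M-V/def2-TZVP//B3LYP-D3(BJ)/def2-SVP in the gas phase. 1.6 kcal/mol is the card's median barrier, and 0.0 kcal/mol to 3.4 kcal/mol holds eight of ten of its barriers. How far the median of the others carries as an estimate, the members show: left out in turn and given it, they are missed by 1.6 kcal/mol on the mean; for 84% of them it lies within two kcal/mol. Made without this reaction, the estimate is 1.6 kcal/mol. 3.4 kcal/mol is the barrier from this reaction's own calculation. Held against the range that eight in ten of the card's barriers fill, this barrier lies at its upper edge, within 0.1 kcal/mol of that end. The estimate came out 1.8 kcal/mol too low, a miss about as large as the card's mean error of 1.6 kcal/mol. At the saddle point, for C7-B3 eight of ten of the card's reactions have 1.74 Å to 1.82 Å, the card estimates 1.77 Å, and the calculation gives 1.78 Å; for C9-H3 eight of ten of the card's reactions have 1.85 Å to 1.97 Å, the card estimates 1.87 Å, and the calculation gives 1.85 Å; for B3-H3 eight of ten of the card's reactions have 1.23 Å to 1.25 Å, the card estimates 1.25 Å, and the calculation gives 1.25 Å.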